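A: First look at the structures: `C[C@@H]1[C@@H](C(=O)N(C)C)[C@H:7]2[CH:9]=[CH:2][C@@H:8]1[N:5]=[N:3]2>>C[C@@H]1[C@@H](C(=O)N(C)C)[CH:7]=[CH:9][CH:2]=[CH:8]1.[N:5]#[N:3]`. The forecaster thought at once of dinitrogen as an exceptionally stable fragment to lose. As drawn, from left to right, this step is a retro-Diels-Alder loss of dinitrogen from the bicyclic adduct of an azine and an alkene.

B: Read me the drawing. Which atoms matter?

A: C7 and C8 are the bridgeheads, and N5 and N3 span them with a double bond. C9 and C2 carry the ring double bond. A methyl group stands on the carbon next to C8, and the dimethylamide group stands on the carbon next to C7. C8-N5 and N3-C7 break.

B: What did that suggest about the look of the saddle?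

A: The forecaster expected a strongly exothermic loss of the bridge. Such a step should have a transition state resembling the reactant. The two breaking bonds should stretch only modestly, and the dinitrogen should still be clearly bound. The transition state should therefore be early.

B: And the height of the barrier?

A: The forecaster reasoned that the C9-C2 double bond should already supply the developing conjugation. It concluded that the barrier should be much lower than for the saturated analogue.

B: Do the substituents set the two bonds apart?

A: The forecaster judged both groups to be out of conjugation with the reacting system, and it expected only a marginal difference. It pictured a nearly synchronous saddle with N3-C7 marginally the longer.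

B: Now the calculation. What are the two bonds at the start?

A: The optimised reactant has C8-N5 measuring 1.52 Å at the reactant end of the path and N3-C7 measuring 1.52 Å.

B: And at the saddle?

A: The saddle point carries a single imaginary frequency of 503i cm-1, and the path runs in one stage. The optimised structure there has C8-N5 measuring 1.80 Å at the transition state. The forecast of 2.05 Å for C8-N5 was 0.25 Å too long. The second bond comes in with N3-C7 measuring 1.84 Å. The forecast of 2.09 Å for N3-C7 was 0.25 Å too long.

B: How far has the reorganisation of the bonds gone at that point?

A: By bond order is meant the Wiberg bond order in the IAO basis, by charge the IAO charge, at B3LYP-D3(BJ)/def2-SVP. The breaking bonds stand at a C8-N5 bond order of 0.61 at the transition state and an N3-C7 bond order of 0.58. The bridge shows an N5-N3 bond order of 2.31. The carbon framework shows a C7-C9 bond order of 1.25, a C8-C2 bond order of 1.23 and a C9-C2 bond order of 1.60. C8-N5 has covered 35% of the way to its product bond order, and N3-C7 has covered 37% of the way to its product bond order. On average the two breaking bonds stand at 36% of their change in bond order. In the motion across the saddle, of the stretching of the two breaking bonds in the imaginary mode, C8-N5 makes up 50%. At the transition state, N3-C7 and C8-N5 are about equally far along, and along the path N3-C7 and C8-N5 change together.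

B: What kind of transition state is that?

A: The blind forecast that the transition state would be early holds: this is an early transition state.

B: And the charges on the bridge nitrogens?

A: The calculation sets N5 with a charge of -0.10 e at the reactant end of the path beside N5 with a charge of -0.08 e at the transition state. Its neighbour appears as N3 with a charge of -0.11 e at the reactant end of the path, set beside N3 with a charge of -0.09 e at the transition state.

B: That leaves the energies. What does the climb cost?

A: Energies are given in electronic energy at ωB97M-V/def2-TZVP//B3LYP-D3(BJ)/def2-SVP in the gas phase, unless something else is named, and a barrier is counted from the minimum at the reactant end of the path. Across the whole step the calculation reports a reaction energy in electronic energy between the minima at the two ends of the path at ωB97M-V/def2-TZVP//B3LYP-D3(BJ)/def2-SVP in the gas phase that comes to -39.8 kcal/mol. The climb to the saddle comes out as a 10.2 kcal/mol barrier in electronic energy above the minimum at the reactant end of the path at ωB97M-V/def2-TZVP//B3LYP-D3(BJ)/def2-SVP in the gas phase. The blind forecast of 19.0 kcal/mol for the barrier in electronic energy above the minimum at the reactant end of the path at ωB97M-V/def2-TZVP//B3LYP-D3(BJ)/def2-SVP in the gas phase was 8.8 kcal/mol too high.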